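One partner, `FC(F)(F)/[CH:7]=[CH:6]/[CH:8]=[CH2:2]`, is a chain of four carbons with double bonds at C6-C7 and C2-C8, joined through the single bond C8-C6. A trifluoromethyl group sits on C7, while C2 is a bare methylene end. The other partner, `FC(F)[CH:9]=[O:1]`, has a carbon-oxygen double bond, C9-O1; C9 carries a difluoromethyl group and one hydrogen, and O1 carries nothing else. Both fluorinated groups therefore stand directly on atoms that react. As drawn, the step is `FC(F)(F)/[CH:7]=[CH:6]/[CH:8]=[CH2:2].FC(F)[CH:9]=[O:1]>>FC(F)[C@@H:9]1[CH2:2][CH:8]=[CH:6][C@@H:7](C(F)(F)F)[O:1]1`.

The step drawn here, read from left to right, is a hetero-Diels-Alder reaction of a diene with a heterodienophile.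

What has to change in the bonds? C2-C9 is one new bond and C7-O1 is the other, so the two molecules close into the ring drawn in the product, a ring of six atoms: O1, C9, C2, C8, C6 and C7. C9-O1 drops to a single bond, as do C2-C8 and C6-C7, and C8-C6 rises to a double bond.

Where was the saddle point found? It was optimised at B3LYP-D3(BJ)/def2-SVP in gas phase, as were the minima on both sides. At the saddle point the reacting atoms form a ring of six atoms, and its shape is exo, with the difluoromethyl group as the reference. Every other level named below is a single point on those geometries.

How high is the barrier, and how far does its number differ from level to level? To begin with the convention, unless the sentence names something else, read every energy as electronic energy at B3LYP-D3(BJ)/def2-SVP in the gas phase and every barrier as measured from the separated molecules.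

The first single point keeps the basis set: from B3LYP-D3(BJ)/def2-SVP to B3LYP/def2-SVP//B3LYP-D3(BJ)/def2-SVP the barrier, counted from the separated molecules, rises by 7.6 kcal/mol; both barriers are in electronic energy in the gas phase. The next one changes the basis set: from B3LYP-D3(BJ)/def2-SVP to B3LYP-D3(BJ)/def2-TZVP//B3LYP-D3(BJ)/def2-SVP the barrier, counted from the separated molecules, rises by 5.9 kcal/mol; both barriers are in electronic energy in the gas phase. Two further single points keep that new basis set and take other functionals. With the first of them, from B3LYP-D3(BJ)/def2-SVP to ωB97M-V/def2-TZVP//B3LYP-D3(BJ)/def2-SVP the barrier, counted from the separated molecules, rises by 7.2 kcal/mol; both barriers are in electronic energy in the gas phase. With the second, from B3LYP-D3(BJ)/def2-SVP to ωB97X-D/def2-TZVP//B3LYP-D3(BJ)/def2-SVP the barrier, counted from the separated molecules, rises by 9.2 kcal/mol; both barriers are in electronic energy in the gas phase.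

What, then, are the barriers themselves? In the calculation, the barrier in electronic energy above the separated molecules in the gas phase, always with the saddle point and the minima on both sides as optimised at B3LYP-D3(BJ)/def2-SVP, comes to 15.0 kcal/mol at B3LYP-D3(BJ)/def2-SVP, 22.6 kcal/mol at B3LYP/def2-SVP, 20.9 kcal/mol at B3LYP-D3(BJ)/def2-TZVP, 22.2 kcal/mol at ωB97M-V/def2-TZVP and 24.2 kcal/mol at ωB97X-D/def2-TZVP.

And the reaction energy, in the same order of levels? The geometry's own level yields a reaction energy that comes to -34.8 kcal/mol between the separate, relaxed molecules of the two sides, in electronic energy at B3LYP-D3(BJ)/def2-SVP in the gas phase. The first single point yields a reaction energy that comes to -28.1 kcal/mol between the separate, relaxed molecules of the two sides, in electronic energy at B3LYP/def2-SVP//B3LYP-D3(BJ)/def2-SVP in the gas phase. The next one comes out with a reaction energy that comes to -25.5 kcal/mol between the separate, relaxed molecules of the two sides, in electronic energy at B3LYP-D3(BJ)/def2-TZVP//B3LYP-D3(BJ)/def2-SVP in the gas phase. The remaining two yield a reaction energy that comes to -34.2 kcal/mol between the separate, relaxed molecules of the two sides, in electronic energy at ωB97M-V/def2-TZVP//B3LYP-D3(BJ)/def2-SVP in the gas phase and a reaction energy that comes to -32.0 kcal/mol between the separate, relaxed molecules of the two sides, in electronic energy at ωB97X-D/def2-TZVP//B3LYP-D3(BJ)/def2-SVP in the gas phase.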